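Take the bonds to be made and broken in `CCS(=O)(=O)[N:4]=[S@:1](CC)[CH2:3][CH3:5]>>[CH2:5]=[CH2:3].CCS(=O)(=O)[NH:4][S:1]CC`: H5-N4 forms, H5-C5 breaks and C3-S1 breaks. H5 starts on C5, the methyl end of one ethyl group on S1, and C3 is the methylene end of that group, bound to S1. N4 is bound to S1 and carries the ethylsulfonyl group, and it ends up holding the former H5. The two carbons leave as a molecule of their own, and C5-C3 rises to a double bond. S1 keeps its other ethyl group and stays bound to N4, and S1-N4 drops from a double to a single bond.

The step drawn here, read from left to right, is a syn elimination of a sulfilimine over five centres, the nitrogen taking the beta hydrogen, giving an alkene and a sulfenamide.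

What does this step cost at the level where its structures were found? The saddle point and the minima on both sides were optimised at B3LYP-D3(BJ)/def2-SVP in the gas phase. Unless something else is named, an energy here is an electronic energy at B3LYP-D3(BJ)/def2-SVP in the gas phase and a barrier is counted from the reactant at its lowest located minimum. On those structures the step has a barrier of 21.2 kcal/mol at B3LYP-D3(BJ)/def2-SVP in the gas phase, in electronic energy, above the reactant at its lowest located minimum.

What do other levels give for this same saddle point? Each of them is a single point on the optimised structures. One of them yields a barrier of 23.2 kcal/mol at B3LYP/def2-SVP//B3LYP-D3(BJ)/def2-SVP in the gas phase, in electronic energy, above the reactant at its lowest located minimum. Next comes a barrier of 26.2 kcal/mol at ωB97X-D/def2-SVP//B3LYP-D3(BJ)/def2-SVP in the gas phase, in electronic energy, above the reactant at its lowest located minimum. The step then carries a barrier of 27.1 kcal/mol at M06-2X/6-311+G(d,p)//B3LYP-D3(BJ)/def2-SVP in the gas phase, in electronic energy, above the reactant at its lowest located minimum. Another single point returns a barrier of 30.5 kcal/mol at PBE0-D3(BJ)/def2-TZVP//B3LYP-D3(BJ)/def2-SVP in the gas phase, in electronic energy, above the reactant at its lowest located minimum. The last of the set gives a barrier of 34.0 kcal/mol at ωB97M-V/def2-TZVP//B3LYP-D3(BJ)/def2-SVP in the gas phase, in electronic energy, above the reactant at its lowest located minimum.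

How do the two sides stand against each other, the sulfilimine on one and the alkene with the sulfenamide on the other? The optimised molecules show a -0.9 kcal/mol reaction energy at B3LYP-D3(BJ)/def2-SVP in the gas phase, in electronic energy, between the separate, relaxed molecules of the two sides. The single points give a -6.5 kcal/mol reaction energy at B3LYP/def2-SVP//B3LYP-D3(BJ)/def2-SVP in the gas phase, in electronic energy, between the separate, relaxed molecules of the two sides, then a -1.3 kcal/mol reaction energy at ωB97X-D/def2-SVP//B3LYP-D3(BJ)/def2-SVP in the gas phase, in electronic energy, between the separate, relaxed molecules of the two sides. In the same order come a -2.4 kcal/mol reaction energy at M06-2X/6-311+G(d,p)//B3LYP-D3(BJ)/def2-SVP in the gas phase, in electronic energy, between the separate, relaxed molecules of the two sides and a 9.2 kcal/mol reaction energy at PBE0-D3(BJ)/def2-TZVP//B3LYP-D3(BJ)/def2-SVP in the gas phase, in electronic energy, between the separate, relaxed molecules of the two sides. The set closes with a 4.4 kcal/mol reaction energy at ωB97M-V/def2-TZVP//B3LYP-D3(BJ)/def2-SVP in the gas phase, in electronic energy, between the separate, relaxed molecules of the two sides.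

How far does each barrier lie from the one at the level of the geometry? With B3LYP-D3(BJ)/def2-SVP as the reference, B3LYP/def2-SVP//B3LYP-D3(BJ)/def2-SVP gives a barrier, counted from the reactant at its lowest located minimum, that is 2.0 kcal/mol higher, in electronic energy in the gas phase. Next in line, with B3LYP-D3(BJ)/def2-SVP as the reference, ωB97X-D/def2-SVP//B3LYP-D3(BJ)/def2-SVP gives a barrier, counted from the reactant at its lowest located minimum, that is 5.0 kcal/mol higher, in electronic energy in the gas phase. Then, with B3LYP-D3(BJ)/def2-SVP as the reference, M06-2X/6-311+G(d,p)//B3LYP-D3(BJ)/def2-SVP gives a barrier, counted from the reactant at its lowest located minimum, that is 5.9 kcal/mol higher, in electronic energy in the gas phase. For the following single point, with B3LYP-D3(BJ)/def2-SVP as the reference, PBE0-D3(BJ)/def2-TZVP//B3LYP-D3(BJ)/def2-SVP gives a barrier, counted from the reactant at its lowest located minimum, that is 9.3 kcal/mol higher, in electronic energy in the gas phase. And for the closing one, with B3LYP-D3(BJ)/def2-SVP as the reference, ωB97M-V/def2-TZVP//B3LYP-D3(BJ)/def2-SVP gives a barrier, counted from the reactant at its lowest located minimum, that is 12.8 kcal/mol higher, in electronic energy in the gas phase.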